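At the reactant end of the path stands the thiono compound `C[C:4](=[S:3])[O:8][c:2]1ccc(-c2ccncc2)cc1`. Its carbon C4 carries a methyl group, a double bond to S3 and a single bond to O8, and O8 links C4 to C2, a carbon of a benzene ring. The ring carbon para to C2 bears a pyridine ring, attached through the carbon para to the ring nitrogen. S3 is the terminal atom here, and O8 is the bridge between C4 and the aryl group. Drawn with labels on the reacting atoms, the reaction is `C[C:4](=[S:3])[O:8][c:2]1ccc(-c2ccncc2)cc1>>C[C:4]([S:3][c:2]1ccc(-c2ccncc2)cc1)=[O:8]`. The step drawn here, read from left to right, is a 1,3 shift of an aryl group from oxygen to sulfur in O-aryl thiono compounds. On the product side, in `C[C:4](=[O:8])[S:3][c:2]1ccc(-c2ccncc2)cc1`, the two heteroatoms have exchanged roles: S3 is the bridge between C4 and C2, and O8 is the terminal atom on C4. Two bonds are drawn as changing at C2: C2-S3 forms and C2-O8 breaks. At C4 both neighbours stay bonded on the two sides of the arrow: C4-S3 drops to a single bond and O8-C4 rises to a double bond. The methyl group, the benzene ring and the pyridine ring are drawn alike on both sides, and so is the link between the two rings. C2 is a ring carbon on both sides of the arrow, and the aryl group it belongs to is the part that changes its partner.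

For the path, energies are given in electronic energy at B3LYP-D3(BJ)/def2-SVP in the gas phase and a barrier is counted from the minimum at the reactant end of the path, unless something else is named. Here, the charges are IAO charges and the bond orders are of Wiberg's kind, in the IAO basis. The path runs in one stage. The atom to watch along it is C2, with its two bonds C2-S3 and C2-O8 read at each point. In the calculation, once 2% of the stretch of the path in which the bonds change lies behind, the electronic energy at B3LYP-D3(BJ)/def2-SVP in the gas phase has come to 15.9 kcal/mol above the minimum at the reactant end of the path; C2-S3 measures 2.58 Å (bond order 0.07), C2-O8 measures 1.45 Å (0.90).

Where does the transition state lie? On the computed path, the transition state is reached at 49% of the stretch of the path in which the bonds change. Is it early, central or late? Early or late is judged here by the bond orders: on average the two forming and breaking bonds have come 53% of their way at the transition state (early under 40%, late over 60%), which makes it central; the place on the way, in per cent of the stretch, is a second measure. How high does the path climb to reach it? The calculation gives a barrier that comes to 41.1 kcal/mol in electronic energy above the minimum at the reactant end of the path at B3LYP-D3(BJ)/def2-SVP in the gas phase. Beside it stands a barrier that comes to 43.3 kcal/mol in electronic energy above the minimum at the reactant end of the path at ωB97M-V/def2-TZVP//B3LYP-D3(BJ)/def2-SVP in the gas phase.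

What do C2-S3 and C2-O8 look like on the far side of the transition state? Once 76% of the stretch of the path in which the bonds change lies behind, the electronic energy at B3LYP-D3(BJ)/def2-SVP in the gas phase has come to 29.0 kcal/mol above the minimum at the reactant end of the path; C2-S3 measures 2.10 Å (bond order 0.86), C2-O8 measures 2.10 Å (0.12). From the point at 76% of that stretch the energy has 39.9 kcal/mol yet to fall to the minimum at the product end of the path. The step carries a reaction energy of -10.9 kcal/mol in electronic energy between the minima at the two ends of the path at B3LYP-D3(BJ)/def2-SVP in the gas phase.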